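Look at what sits on the reacting atoms in `COc1ccc([C:5]2=[N:1][C@H:2](C)[CH2:9]2)cc1>>COc1ccc([C:5](/[N:1]=[CH:2]\C)=[CH2:9])cc1`. In the reactant, C5 carries the aryl ring with its methoxy group, C2 carries a methyl group and one hydrogen, and C9 is a plain methylene between them. N1 carries no group at all. The ring of the reactant has four atoms. As drawn, from left to right, this step is a four-electron ring opening of a 1-azetine. C9-C2 breaks, C9-C5 rises to a double bond, N1-C2 rises to a double bond, and C5-N1 drops to a single bond. In the product, C2 still has its methyl group and C9 stands as a terminal methylene on C5.

How high is the saddle point for this change? How much does that figure move from one kind of energy to the next, from one method to the next, and with solvent around the molecule? And where does the step end, relative to where it started?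

What follows is electronic energy at ωB97M-V/def2-TZVP on geometries from B3LYP-D3(BJ)/def2-SVP in the gas phase wherever nothing else is named, with each barrier counted from the reactant at its lowest located minimum. For this opening the calculation finds a barrier in electronic energy above the reactant at its lowest located minimum at ωB97M-V/def2-TZVP//B3LYP-D3(BJ)/def2-SVP in the gas phase that comes to 41.8 kcal/mol. Zero-point energy is the vibrational energy that a molecule holds even in its lowest state. With that term in, the step has a barrier in electronic energy with zero-point energy above the reactant at its lowest located minimum at ωB97M-V/def2-TZVP//B3LYP-D3(BJ)/def2-SVP in the gas phase that comes to 40.0 kcal/mol. Next comes a barrier in enthalpy above the reactant at its lowest located minimum at ωB97M-V/def2-TZVP//B3LYP-D3(BJ)/def2-SVP in the gas phase that comes to 39.9 kcal/mol. Free energy brings two choices, the treatment of the low modes and the standard state. The plain harmonic form gives a barrier in free energy (harmonic, 1 atm) above the reactant at its lowest located minimum at ωB97M-V/def2-TZVP//B3LYP-D3(BJ)/def2-SVP in the gas phase that comes to 40.2 kcal/mol. Changing the standard state gives a barrier in free energy (harmonic, 1 M) above the reactant at its lowest located minimum at ωB97M-V/def2-TZVP//B3LYP-D3(BJ)/def2-SVP in the gas phase that comes to 40.2 kcal/mol. Back at the original standard state, the other treatment of the low modes gives a barrier in free energy (low modes after Grimme, 1 atm) above the reactant at its lowest located minimum at ωB97M-V/def2-TZVP//B3LYP-D3(BJ)/def2-SVP in the gas phase that comes to 40.1 kcal/mol. Both changes at once give a barrier in free energy (low modes after Grimme, 1 M) above the reactant at its lowest located minimum at ωB97M-V/def2-TZVP//B3LYP-D3(BJ)/def2-SVP in the gas phase that comes to 40.1 kcal/mol.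

Now keep the geometries and change the method. The barrier in electronic energy above the reactant at its lowest located minimum in the gas phase, always with the saddle point and the minima on both sides as optimised at B3LYP-D3(BJ)/def2-SVP, comes to 38.3 kcal/mol at B3LYP-D3(BJ)/def2-SVP, 38.6 kcal/mol at B3LYP-D3(BJ)/6-31G(d), 41.7 kcal/mol at M06-2X/6-311+G(d,p), 43.1 kcal/mol at ωB97X-D/def2-TZVP and 41.8 kcal/mol at ωB97M-V/def2-TZVP. Set against the method that made the geometries, going from B3LYP-D3(BJ)/def2-SVP to B3LYP-D3(BJ)/6-31G(d)//B3LYP-D3(BJ)/def2-SVP, in electronic energy in the gas phase, moves the barrier, counted from the reactant at its lowest located minimum, by 0.3 kcal/mol, which counts as about the same. The next comparison is this: going from B3LYP-D3(BJ)/def2-SVP to M06-2X/6-311+G(d,p)//B3LYP-D3(BJ)/def2-SVP, in electronic energy in the gas phase, raises the barrier, counted from the reactant at its lowest located minimum, by 3.3 kcal/mol. The remaining one runs the same way round: going from B3LYP-D3(BJ)/def2-SVP to ωB97X-D/def2-TZVP//B3LYP-D3(BJ)/def2-SVP, in electronic energy in the gas phase, raises the barrier, counted from the reactant at its lowest located minimum, by 4.8 kcal/mol.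

Solvent comes last, with two solvents and two continuum models. In the first case, going from the gas phase to a conductor-like polarizable continuum model of acetonitrile at B3LYP-D3(BJ)/def2-SVP, in electronic energy, moves the barrier, counted from the reactant at its lowest located minimum, by 0.4 kcal/mol, which counts as about the same. In the second, going from the gas phase to the SMD (solvation model based on density) continuum model of acetonitrile at B3LYP-D3(BJ)/def2-SVP, in electronic energy, raises the barrier, counted from the reactant at its lowest located minimum, by 1.2 kcal/mol. The third case turns to the other solvent: going from the gas phase to a conductor-like polarizable continuum model of toluene at B3LYP-D3(BJ)/def2-SVP, in electronic energy, moves the barrier, counted from the reactant at its lowest located minimum, by 0.2 kcal/mol, which counts as about the same. In the fourth, going from the gas phase to the SMD (solvation model based on density) continuum model of toluene at B3LYP-D3(BJ)/def2-SVP, in electronic energy, moves the barrier, counted from the reactant at its lowest located minimum, by 1.0 kcal/mol, which counts as about the same.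

The step shows a -1.6 kcal/mol reaction energy in electronic energy between the minima at the two ends of the path at B3LYP-D3(BJ)/def2-SVP in the gas phase. It also shows a 2.5 kcal/mol reaction energy in electronic energy between the minima at the two ends of the path at ωB97M-V/def2-TZVP//B3LYP-D3(BJ)/def2-SVP in the gas phase.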